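How close can someone come to a transition state with only the structures to go on, and how do we check?

Let us begin with what the forecaster could see, and what not. It saw the structures of the two molecules, the bonds that change, the level of theory and the medium. It saw no number of the calculation: no energy, no length, no bond order. Here is the reaction as it was drawn, with labels on the reacting atoms: `CC(=O)[N-:4]/[N+:9](C)=[N:8]/C.FC(F)(F)[C:1]#[C:3]C(F)(F)F>>CC(=O)[N:4]1[N:9](C)[N:8](C)[C:1](C(F)(F)F)=[C:3]1C(F)(F)F`. As drawn, from left to right, this step is a 1,3-dipolar cycloaddition of an azimine to an alkyne. Partner A is `C/[N:8]=[N+:9](\C)[N-:4]C(C)=O`, which bears N4, N8 and N9, and partner B is `FC(F)(F)[C:1]#[C:3]C(F)(F)F`, which bears C1 and C3.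

Read the drawing slowly, as you would at your desk. In partner A the chain of three nitrogens runs N4, N9, N8. N4 carries the acetyl group and the formal negative charge, N9 carries a methyl group and the formal positive charge, and N8 carries the other methyl group. N8 and N9 are joined by a double bond as drawn, and N9 is joined to N4 by a single bond. In partner B, C1 and C3 are joined by a triple bond, and each of them bears a trifluoromethyl group. Two bonds form, N8-C1 and N4-C3, and they close a product ring of five atoms: N4, N9, N8, C1 and C3. N8-N9 drops to a single bond, and the product shows a double bond between C1 and C3.

Now follow the forecaster's reasoning. The forecaster pictured partner A as the donor and partner B as the acceptor. It reasoned that the two trifluoromethyl groups would pull the orbitals of the alkyne down. The forecaster judged the dipole reactive and this alkyne among the most willing, and it concluded that the barrier above the complex should be easy to cross. The forecaster expected a strongly exothermic step, since two strong new bonds would be won for one pi bond of the alkyne and the delocalisation of the dipole. The forecaster inferred that such a step would have an early transition state with long forming bonds.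

The two ends of the dipole came next. The forecaster assumed that the acetyl group would draw some charge away from N4. It judged that N4 would remain the more nucleophilic end. The forecaster reasoned that any difference between the two forming bonds would come from the dipole alone, because the alkyne was symmetric. It expected N4-C3 to be shorter than N8-C1 at the transition state. It guessed a length for each of the two bonds and a height for the barrier.

Now we open the calculation and take one thing at a time. Begin with the bond between N8 and C1. The optimised structure has an N8-C1 distance of 2.16 Å at the transition state. The forecast of 2.35 Å for N8-C1 was 0.19 Å too long. At the other end of the dipole, the calculation has an N4-C3 distance of 2.17 Å. The forecast of 2.15 Å for N4-C3 was 0.02 Å too short, which counts as a hit. For scale, the path finishes with an N8-C1 distance of 1.41 Å at the product end of the path and an N4-C3 distance of 1.42 Å.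

A second measure comes in now: bond orders are Wiberg bond orders in the IAO basis and charges are IAO charges, at B3LYP-D3(BJ)/def2-SVP. At the saddle point the two new bonds show a bond order of 0.31 for N8-C1 at the transition state and a bond order of 0.31 for N4-C3. The three bonds already present in the partners show a bond order of 1.42 for N8-N9, a bond order of 1.25 for N9-N4 and a bond order of 2.40 for C1-C3. N8-C1 stands at 28% of its change in bond order, and N4-C3 stands at 29% of its change in bond order. The two forming bonds have made 28% of their change in bond order on average. N4-C3 and N8-C1 are about equally far along at the transition state. Along the path the bonds change in one stage. On the place of the saddle point along the path, the blind forecast that the transition state would be early holds: the saddle point is early.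

That leaves the energies, and one convention covers them: the level is ωB97M-V/def2-TZVP//B3LYP-D3(BJ)/def2-SVP in the gas phase and the energies are given in electronic energy, unless something else is named; a barrier is counted from the complex of the two partners. What does it take to bring each partner into its shape at the saddle point? The electronic distortion energy of partner A at B3LYP-D3(BJ)/def2-SVP in the gas phase, 5.7 kcal/mol, is smaller than that of partner B, 16.0 kcal/mol. Opposite those two costs stands an electronic interaction energy of -22.6 kcal/mol between the two distorted partners at the transition state at B3LYP-D3(BJ)/def2-SVP in the gas phase. The step as a whole comes with a reaction energy in electronic energy between the minima at the two ends of the path at ωB97M-V/def2-TZVP//B3LYP-D3(BJ)/def2-SVP in the gas phase that comes to -59.4 kcal/mol. The remaining question is the height of the climb, and the calculation answers with a 13.8 kcal/mol barrier in electronic energy above the complex of the two partners at ωB97M-V/def2-TZVP//B3LYP-D3(BJ)/def2-SVP in the gas phase. The blind forecast of 12.0 kcal/mol for the barrier in electronic energy above the complex of the two partners at ωB97M-V/def2-TZVP//B3LYP-D3(BJ)/def2-SVP in the gas phase was 1.8 kcal/mol too low, which counts as a hit.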